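`C[C:4](c1cc(-c2ccc(F)cc2)cs1)=[O:5].[FeH2:8]<-1<-2(<-[P](C(C)C)(C(C)C)CC[NH:3]2CC[P:1]1(C(C)C)C(C)C)<-[C-]#[O+]`

Start with what survives the step: Fe8 keeps its pincer through N3 and P1, H8a stays on Fe8, H3 stays on N3, the carbon monoxide stays on the metal, and the thiophene ring carries its fluorophenyl group and its link to C4 throughout. Here is the whole thing, ketone and iron complex first, alkoxide and cationic iron after: `C[C:4](c1cc(-c2ccc(F)cc2)cs1)=[O:5].[FeH2:8]<-1<-2(<-[P](C(C)C)(C(C)C)CC[NH:3]2CC[P:1]1(C(C)C)C(C)C)<-[C-]#[O+]>>C[C@@H:4](c1cc(-c2ccc(F)cc2)cs1)[O-:5].[FeH+:8]<-1<-2(<-[P](C(C)C)(C(C)C)CC[NH:3]1CC[P:1]2(C(C)C)C(C)C)<-[C-]#[O+]`

What happens here is the shift of a hydride from a pincer complex of iron to a carbonyl group, as far as the ion pair. The ligands on Fe8 at the start include carbon monoxide and an amine pincer with two diisopropylphosphino arms, and the hydrides H8b and H8a complete the set on the iron. Look also at the partner: C4 carries a methyl group, the thiophene ring and O5, and N3 of the pincer carries H3. The neural network potential OrbMol v2 gave both energies and geometries. By the drawing, C4-H8b forms while Fe8-H8b breaks. The two drawn molecules form one complex at the start.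

The forecaster had the drawing, the kind of step, the method and a note on the starting form, but no number. The forecaster took H8b as the hydride that leaves, loosened by the strong-field ligands around it, and read the electron-rich phosphine arms and the amine donor as making Fe8 a good hydride donor, with the carbon monoxide tempering this a little, while H8a stayed behind and pushed electron density towards the departing hydride. The key feature, in its view, was H3 on N3, which should hold O5 through a hydrogen bond, first in the starting complex and then more strongly as charge built on oxygen, organising the saddle point and keeping the charge separation from costing as much as it otherwise would in the gas phase. The forecaster counted the ketone as a moderate acceptor, its electron-rich thienyl ring conjugating with C4 and taming that carbon's electrophilicity while the aryl substituent withdrew only slightly, and it judged that this pointed to a moderate barrier rather than a tiny one. The finish it pictured as a contact ion pair, an alkoxide tied to a cationic, unsaturated iron centre by the hydrogen bond from H3, with strong electrostatic attraction, and it placed this only modestly uphill. It reasoned that a mildly endothermic step suggested a somewhat late saddle, with H8b well stretched from iron and the new C4-H8b bond still far from finished.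

Now the calculation. All three points were computed with paired spins, as a singlet. OrbMol v2 approximates ωB97M-V/def2-TZVPD, and a small network taught at that level on like steps corrected the electronic energies. The electronic energies hold no zero-point energy, while a hydrogen moves in this step. The scale is gas-phase electronic energy, from the starting minimum. On that count this step carries a 9.3 kcal/mol barrier. The barrier counts from a single conformer and arrangement of the partners, and a lower one is not ruled out. The guess for the barrier, 12.0 kcal/mol, proved 2.7 kcal/mol too high. The step ends 4.7 kcal/mol above its start, and that leaves 4.6 kcal/mol for the reverse step. The forecast of 6.0 kcal/mol for end minus start came out 1.3 kcal/mol too high. The step ends at an ion pair, in which O5 is held by H3 on N3. Though it is not drawn, at the end H8b is still held by Fe8 as well.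

Now the geometry to keep in your notes. For the hydride in flight, C4-H8b reads 1.63 Å at the top, and Fe8-H8b is 1.67 Å at the top. The guess for C4-H8b at the saddle, 1.50 Å, proved 0.13 Å too short, and the guess of 1.70 Å for Fe8-H8b at the saddle was 0.03 Å too long. The partner's oxygen is tied in too: O5···H3 is 1.73 Å at the top, and at the top N3-H3 reads 1.03 Å. O5-C4 stands at 1.26 Å at the top. On the metal side, Fe8-H8a is 1.53 Å at the top, and Fe8-N3 stands at 2.06 Å at the top. Bond lengths at the start and the end are left out, as too few were checked.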